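The drawing puts a methyl group on one reacting carbon of the azine and a nitro group on one reacting carbon of the alkene: `C[c:4]1[n:9][cH:6][cH:1][n:11][n:8]1.CC/[CH:7]=[CH:3]/[N+](=O)[O-]>>CC[C@H:7]1[C@@H:1]2[CH:6]=[N:9][C@@:4](C)([N:8]=[N:11]2)[C@@H:3]1[N+](=O)[O-]`. The step drawn here, read from left to right, is a Diels-Alder reaction of an azine with an alkene. The azine is a six-membered ring of three nitrogens and three carbons, running C4, N9, C6, C1, N11, N8 and back to C4. C4 carries the methyl group and stands between N8 and N9; C1 carries a hydrogen and stands between N11 and C6. In the alkene, C3 bears the nitro group and a hydrogen, and C7 bears an ethyl group and a hydrogen. The product is a bicycle with C1 and C4 as bridgeheads, joined by three two-atom bridges: C6 and N9, N11 and N8, C7 and C3. Two new bonds appear, C4-C3 and C1-C7. No bond breaks outright. C3-C7 drops to a single bond, as do C4-N8, N11-C1, C4-N9 and C6-C1, while N8-N11 and N9-C6 each rise to a double bond. C1, C3, C4 and C7 are the four stereocentres drawn in the product. One set of geometries, optimised at B3LYP-D3(BJ)/def2-SVP, serves both levels; reaction energies are differences between the separate, relaxed molecules of the two sides; the energies are electronic, in the gas phase. This step's reaction energy is -0.7 kcal/mol at B3LYP/def2-SVP and -12.2 kcal/mol at B3LYP-D3(BJ)/def2-SVP; that is a shift of -11.5 kcal/mol. Within the class, over 586 counted steps, shifts run from -12.3 kcal/mol to -8.6 kcal/mol in eight cases of ten, with a median of -10.4 kcal/mol; this step, one of those counted, lies inside that span. With a further step of this class in hand, the reaction energy at B3LYP-D3(BJ)/def2-SVP is estimated as the one at B3LYP/def2-SVP less 10.4 kcal/mol, usually to within 1.9 kcal/mol (how far the span above reaches from its median); such a margin covers the move from one level to the other and says nothing of the error left at the second. Worked on this step, -0.7 kcal/mol less 10.4 kcal/mol makes -11.1 kcal/mol; the value computed at B3LYP-D3(BJ)/def2-SVP is -12.2 kcal/mol, 1.1 kcal/mol away, inside the margin.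

How often such an estimate holds was counted on some computed cases of the class; for further cases it may hold less often.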